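What can be said of `CO[B:6](OC)[CH2:7]/[CH:3]=[CH:8]/C=O>>CO[B:6](OC)[C@H:8](C=O)[CH:3]=[CH2:7]` before any number is on the table? The forecaster pictured the vacant p orbital on boron reaching into the allyl pi system. The step drawn here, read from left to right, is a 1,3-borotropic shift of an allylboron compound.

Start with what the drawing alone settles. On the left, B6 carries two methoxy groups and is bonded to C7, a methylene end, while C3 and C8 share the double bond and the aldehyde group stands on C8. On the right, B6 is bonded to C8, which still bears the aldehyde group, and C3 shares its double bond with C7. So B6-C8 forms and B6-C7 breaks, while C7-C3 rises to a double bond and C3-C8 drops to a single bond. The drawing stops there. How high is the barrier, how long are the two boron-carbon bonds at the saddle point, and where on the path does that saddle point lie?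

On the height, the forecaster reasoned that the two methoxy groups would donate lone-pair density into the empty orbital on boron. That should make boron a weaker acceptor than the boron of the simplest allylboranes, and the forecaster expected the barrier to be raised by it. The forecaster judged that the aldehyde group would pull electron density out of the allyl system. It reasoned that this would weaken the donation from the alkene into boron and would do nothing to lower the barrier. From the carbonyl oxygen in the s-cis form it expected only weak assistance.

On the geometry, the forecaster pictured boron bridging C7 and C8 with both bonds long and partial. That bridge was expected to keep the two boron-carbon distances close to each other. The forecaster expected the forming bond to C8 to be the slightly shorter of the two. The saddle point should then be central on balance.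

Now the height. Barriers are counted from the minimum at the reactant end of the path; unless something else is named they are given in electronic energy, in the gas phase, at ωB97M-V/def2-TZVP//B3LYP-D3(BJ)/def2-SVP. The barrier in electronic energy above the minimum at the reactant end of the path in the gas phase, always with the saddle point and the minima on both sides as optimised at B3LYP-D3(BJ)/def2-SVP, comes to 36.9 kcal/mol at B3LYP-D3(BJ)/def2-SVP, 39.0 kcal/mol at B3LYP-D3(BJ)/def2-TZVP, 34.6 kcal/mol at PBE0-D3(BJ)/def2-TZVP, 38.1 kcal/mol at ωB97X-D/6-311+G(d,p) and 36.8 kcal/mol at ωB97M-V/def2-TZVP. The blind forecast of 28.0 kcal/mol for the barrier in electronic energy above the minimum at the reactant end of the path at ωB97M-V/def2-TZVP//B3LYP-D3(BJ)/def2-SVP in the gas phase lies 8.8 kcal/mol under the calculated value. What does the step as a whole cost? It carries a reaction energy in electronic energy between the minima at the two ends of the path at ωB97M-V/def2-TZVP//B3LYP-D3(BJ)/def2-SVP in the gas phase that comes to 2.6 kcal/mol.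

Do the surroundings move the height of the barrier? Going from the gas phase to the SMD (solvation model based on density) continuum model of toluene at B3LYP-D3(BJ)/def2-SVP, in electronic energy, moves the barrier, counted from the reactant at its lowest located minimum, by 0.9 kcal/mol, which counts as about the same. Going from the gas phase to the SMD (solvation model based on density) continuum model of acetonitrile at B3LYP-D3(BJ)/def2-SVP, in electronic energy, moves the barrier, counted from the reactant at its lowest located minimum, by 0.7 kcal/mol, which counts as about the same.

Does anything rest between the two ends of the path? The path runs in one stage, and the saddle point has a single imaginary frequency of 429i cm-1.

Next comes the bond that must break. The reactant end has a B6-C7 distance of 1.60 Å at the reactant end of the path, and the saddle point has a B6-C7 distance of 1.95 Å at the transition state. The forecast of 2.05 Å for B6-C7 is 0.10 Å longer than the calculated value and counts as a hit.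

The bond that must form needs the same two readings. The product end has a B6-C8 distance of 1.62 Å at the product end of the path, and the saddle point has a B6-C8 distance of 2.02 Å at the transition state. The forecast of 2.00 Å for B6-C8 is 0.02 Å shorter than the calculated value and counts as a hit. The guess that B6-C8 would be slightly shorter than B6-C7 does not hold, though: at the saddle point it is the longer bond.

Where, then, does the saddle point lie between the two ends, and how far has each bond come there? By bond order is meant the Wiberg bond order in the IAO basis, by charge the IAO charge, at B3LYP-D3(BJ)/def2-SVP. The saddle point carries a B6-C8 bond order of 0.36 at the transition state and a B6-C7 bond order of 0.42. Along the carbon chain stand a C7-C3 bond order of 1.34 and a C3-C8 bond order of 1.22. Counted against the two ends, B6-C8 has made 40% of its change in bond order, and B6-C7 has made 55% of its change in bond order. B6-C7 is further along than B6-C8 at the transition state, with a synchronicity of 0.84 at the transition state. The motion at the saddle point divides as well: B6-C7 makes up 54% of the stretching of the two forming and breaking bonds in the imaginary mode, and B6-C8 makes up 46% of the stretching of the two forming and breaking bonds in the imaginary mode. On average the two forming and breaking bonds stand at 48% of their change in bond order at the transition state. The blind forecast that the transition state would be central holds: this is a central transition state.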